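The bonds to be made and broken are read off the labelled reaction `[H]/N=[CH:2]\[N:4](C)[CH2:3][CH:9]=O>>C[N:4]=[CH2:3].[H]/N=[CH:2]\[CH:9]=O`. What changes in this step is this: a carbon-carbon bond forms, a carbon-carbon bond breaks, a carbon-nitrogen bond breaks and a carbon-nitrogen single bond becomes a double bond; the class of this step holds steps that start from one molecule, taken from two public data sets and computed anew, that share one pattern of such changes with it. For the class it counts which bonds change and which of them share an atom, nothing else in the molecule; no member has more than 10 non-hydrogen atoms. The one reactant is an open chain, an amidine that carries an aldehyde group. C2 is the amidine carbon: it bears one hydrogen, a double bond to a nitrogen with one hydrogen of its own, and a single bond to N4. N4 has three single bonds, to C2, to C3 and to a methyl group. C3 is a methylene carbon between N4 and C9, and C9 is the aldehyde carbon, with one hydrogen and a double bond to oxygen. The drawing shows no ring and no formal charge. C2-C9 forms, joining the amidine carbon to the aldehyde carbon. C3-C9 breaks, and N4-C2 breaks. C3-N4 rises to a double bond. At the saddle point, C2, N4, C3 and C9 form a ring of four atoms. The step gives two molecules. In the imine `[CH2:3]=[N:4]C`, N4 bears the methyl group and C3 bears two hydrogens. In `[H]/N=C\C=O`, the new bond links a carbon double-bonded to nitrogen with a carbon double-bonded to oxygen, and each of these two carbons bears one hydrogen. In this class one molecule passes through the saddle point; level, geometries and harmonic frequencies: B3LYP-D3(BJ)/def2-SVP; an ideal gas, 298.15 K, 1 atm; barriers count from the minimum at the reactant end of the path. The Gibbs free energy of activation is the electronic barrier plus the changes in zero-point energy and thermal enthalpy, plus the entropy term, which is minus the temperature times the change in entropy. A correction of -1.2 kcal/mol leads from this step's barrier of 98.7 kcal/mol in electronic energy to 97.5 kcal/mol in free energy. 151 of this class's steps give a median correction of -3.0 kcal/mol; their middle four fifths span -4.1 kcal/mol to -1.5 kcal/mol; the step told here lies over that range. With only the electronic barrier of a further step in hand: take off 3.0 kcal/mol, keep 1.5 kcal/mol as margin; at least four of five counted steps lay inside. For this step the median correction gives 95.7 kcal/mol, the computed barrier 97.5 kcal/mol: a gap of 1.8 kcal/mol, outside the margin.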